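The pentafluorophenyl member: `[CH:1]#[N+:5][NH-:9].Fc1c(F)c(F)c([C:8]#[CH:2])c(F)c1F>>Fc1c(F)c(F)c(-[c:8]2[nH:9][n:5][cH:1][cH:2]2)c(F)c1F`

The 4-(methoxycarbonyl)phenyl member: `[CH:1]#[N+:5][NH-:9].COC(=O)c1ccc([C:8]#[CH:2])cc1>>COC(=O)c1ccc(-[c:8]2[nH:9][n:5][cH:1][cH:2]2)cc1`

Read from left to right, both reactions drawn here are of one class: each is a 1,3-dipolar cycloaddition of a nitrile imine to an alkyne.

What stays the same in both: the nitrile imine, the alkyne unit and the bonds being made. The nitrile imine is a chain of three heavy atoms. C1 carries one hydrogen and is triple-bonded to N5, which bears the formal plus charge; N5 is singly bonded to N9, which carries one hydrogen and the formal minus charge. The alkyne is terminal in each case: C2 carries a hydrogen, C8 carries the aryl group, and C2-C8 is the triple bond.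

Two new bonds form, C1-C2 and N9-C8, and no bond is drawn as breaking. C1-N5 and C2-C8, both triple in the reactants, are drawn as double bonds in the product.

The one change is the group on C8. In the pentafluorophenyl member it is a benzene ring with fluorine on all five remaining ring carbons. In the 4-(methoxycarbonyl)phenyl member it is a benzene ring with a methyl ester group on the ring carbon opposite the bond to C8, and hydrogen on the other four. That group is bonded directly to C8, and C8 is one end of the new N9-C8 bond.

Each product is a pyrazole: a five-membered ring running C8, N9, N5, C1, C2, with three carbons and two adjacent nitrogens. N9 still carries its hydrogen, and the aryl group stands on C8, right next to N9.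

A barrier means, for both members, the height above the separated molecules; the numbers compared are electronic energies in the gas phase; both levels use one set of geometries, optimised at B3LYP-D3(BJ)/def2-SVP; no lower barrier is named where the two lie within 1.0 kcal/mol.

The pentafluorophenyl member's barrier stands at 3.7 kcal/mol and the 4-(methoxycarbonyl)phenyl member's at 5.0 kcal/mol at B3LYP-D3(BJ)/def2-SVP; between the two lies a gap of 1.3 kcal/mol, the pentafluorophenyl member being the lower.

The barriers at B3LYP-D3(BJ)/def2-TZVP are 6.3 kcal/mol for the pentafluorophenyl member and 7.2 kcal/mol for the 4-(methoxycarbonyl)phenyl member; with 0.9 kcal/mol between the two, the barriers are too close to call.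

From B3LYP-D3(BJ)/def2-SVP to B3LYP-D3(BJ)/def2-TZVP the pentafluorophenyl member's barrier moves by +2.6 kcal/mol and the 4-(methoxycarbonyl)phenyl member's by +2.2 kcal/mol; the 4-(methoxycarbonyl)phenyl member's barrier less the pentafluorophenyl member's makes a gap of +1.3 kcal/mol before the change and of +0.9 kcal/mol after, a move of 0.4 kcal/mol.

Among 59 counted pairs that 82 reactions of the class form, a single barrier moves by a median of 2.3 kcal/mol, the gap of a pair by a median of 0.3 kcal/mol, signs left aside; eight of ten gaps stay within 0.6 kcal/mol; 28 of the pairs have a gap that is called at B3LYP-D3(BJ)/def2-SVP: at B3LYP-D3(BJ)/def2-TZVP the order is kept in 22 of these, turned round in none and too close to call in 6; this pair is one of those counted.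

With a further pair of the class in view, the gap at B3LYP-D3(BJ)/def2-SVP stands for the gap at B3LYP-D3(BJ)/def2-TZVP, give or take 0.6 kcal/mol in eight cases of ten; the barriers themselves move at least twice as far: 2.3 kcal/mol in the median against 0.3 kcal/mol; these numbers are on the change of level alone, not on how true either level is.

Worked on this pair: a move of 0.4 kcal/mol, within the allowance of 0.6 kcal/mol; the pentafluorophenyl member has the lower barrier at B3LYP-D3(BJ)/def2-SVP; at B3LYP-D3(BJ)/def2-TZVP the two are too close to call.

How often such an estimate holds was counted on some computed cases of the class; for further cases it may hold less often.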